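A forecaster handed these two structures would first want to name the kind of reaction on the page. The page shows `Clc1ccc([CH:2]=[N+:7]=[N-:5])cc1.c1cc([C:3]#[CH:6])co1>>Clc1ccc([C@H:2]2[N:7]=[N:5][CH:6]=[C:3]2c2ccoc2)cc1`. The step drawn here, read from left to right, is a 1,3-dipolar cycloaddition of a diazo compound to an alkyne. Partner A is `[N-:5]=[N+:7]=[CH:2]c1ccc(Cl)cc1`, which bears C2, N5 and N7, and partner B is `[CH:6]#[C:3]c1ccoc1`, which bears C3 and C6.

As drawn, partner A has a formal positive charge on N7 and a formal negative charge on N5. C2 carries a hydrogen and the chlorinated benzene ring. C3 and C6 are the two carbons of the triple bond: C3 carries the furan ring, and C6 carries a hydrogen at the open end. The product shows which ends meet. C2 joins C3 and N5 joins C6, so C2-C3 and N5-C6 are the two new bonds. They close a ring of five atoms: C2, C3, C6, N5 and N7. In that ring N5 and N7 share a double bond, C3 and C6 share another, and the two aromatic substituents end up on neighbouring ring atoms. Every atom of both partners stays in the product.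

The forecaster pictured both bonds forming in one move, with no need for them to keep pace. The forecaster reasoned that partner A would bring the electrons, with its filled orbital largest on C2. It assumed that the chlorine would temper this only mildly. It expected the furan ring to push electron density into the triple bond. It reasoned that this push should leave the empty orbital of partner B largest on C6 and smaller on C3, but that reasoning is mistaken: such a push by itself favours C6 in the filled orbital, not the empty one. The forecaster concluded that a large lobe on C2 would meet a small lobe on C3. It expected C2-C3 to lag for that reason and N5-C6 to lead. The forecaster guessed a length for each forming bond, with N5-C6 the shorter of the two.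

The forecaster judged the triple bond to be a reluctant partner, short and stiff. It thought the furan ring would help only weakly. The diazo compound was thought to be reactive enough to make up part of that. The forecaster guessed a barrier from these points, counted from the complex of the two partners. It expected the transition state to come before the midpoint of the path, which would make it early.

Now to the calculation. The path has a single stage. Its saddle point is the place to look at the two new bonds. The optimised structure has C2-C3 at 2.29 Å at the transition state. The forecast of 2.35 Å for C2-C3 was 0.06 Å too long, which counts as a hit. At the nitrogen end of the forming ring, the same structure has N5-C6 at 2.18 Å. The forecast of 2.15 Å for N5-C6 was 0.03 Å too short, which counts as a hit. The finished ring has C2-C3 at 1.51 Å at the product end of the path and N5-C6 at 1.42 Å.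

Distances alone leave open how much bonding is there. To say how far the bonds have come, bond orders are Wiberg bond orders in the IAO basis and charges are IAO charges, at B3LYP-D3(BJ)/def2-SVP. The two new bonds carry a bond order of 0.27 for C2-C3 at the transition state and a bond order of 0.32 for N5-C6. Among the bonds already present in the partners, the same structure has a bond order of 1.27 for C2-N7, a bond order of 2.49 for C3-C6 and a bond order of 2.25 for N5-N7. C2-C3 stands at 27% of its change in bond order, and N5-C6 stands at 28% of its change in bond order. N5-C6 and C2-C3 are about equally far along at the transition state, and the structure has a synchronicity of 0.97 at the transition state. The two forming bonds have made 28% of their change in bond order on average at the transition state. The blind forecast that the transition state would be early holds: the transition state is early.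

The last question is the energy of the step, and the height of the climb to the saddle point. Energies are given in free energy (harmonic, 1 M) at ωB97M-V/def2-TZVP//B3LYP-D3(BJ)/def2-SVP in the gas phase and a barrier is counted from the complex of the two partners, unless something else is named. For the step as a whole, the calculation gives a reaction energy of -40.3 kcal/mol in free energy (harmonic, 1 M) between the minima at the two ends of the path at ωB97M-V/def2-TZVP//B3LYP-D3(BJ)/def2-SVP in the gas phase. The climb comes out as a 24.5 kcal/mol barrier in free energy (harmonic, 1 M) above the complex of the two partners at ωB97M-V/def2-TZVP//B3LYP-D3(BJ)/def2-SVP in the gas phase. The blind forecast of 22.0 kcal/mol for the barrier in free energy (harmonic, 1 M) above the complex of the two partners at ωB97M-V/def2-TZVP//B3LYP-D3(BJ)/def2-SVP in the gas phase was 2.5 kcal/mol too low.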